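`CC[C:8]#[N+:3][CH2-:9].C1COC([C:5]#[N:7])O1>>CC[C:8]1=[N:3][CH2:9][N:7]=[C:5]1C1OCCO1`

`[CH:8]#[N+:3][CH2-:9].C1COC([C:5]#[N:7])O1>>C1COC([C:5]2=[N:7][CH2:9][N:3]=[CH:8]2)O1`

One class holds both reactions shown: taken from left to right as drawn, either one is a 1,3-dipolar cycloaddition of a nitrile ylide to a cyano group.

Common to both members is the partner with the cyano group: a five-membered ring of two oxygens and three carbons, with the cyano group on the ring carbon between the two oxygens. The left-hand side of each reaction is two molecules: that partner and a nitrile ylide. In the ylide, N3 stands in the middle, triple-bonded to C8 and carrying the plus charge, and C9 is a methylene end carrying the minus charge. The right-hand side of each reaction is one neutral molecule with a second five-membered ring, made of three carbons and two nitrogens. In ring order, its atoms are C8, C5, N7, C9 and N3. Two bonds form: C8-C5 and C9-N7. C5-N7 is a triple bond on the left-hand side and a double bond on the right-hand side. The triple bond of the ylide is likewise drawn double in the product, and both formal charges are gone. No two atoms bonded on the left-hand side are unbonded on the right-hand side. The one group that changes sits on C8: the ethyl member has an ethyl group there, the hydrogen member a hydrogen. On both sides of each reaction, that group stands directly on C8, an atom whose bonds change.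

Lower means more negative or less positive, and a lower member is named only where the two differ by more than 1.0 kcal/mol; the same structures, optimised at B3LYP-D3(BJ)/def2-SVP, are used for both kinds of energy, and the harmonic frequencies come from that level; either member's reaction energy is a difference between the separate, relaxed molecules of the two sides: right-hand side less left-hand side; the level B3LYP-D3(BJ)/def2-SVP and the gas phase are common to the four reaction energies; the zero-point-corrected energy of a molecule is its electronic energy together with what its harmonic vibrations hold at absolute zero.

The ethyl member's reaction energy in electronic energy amounts to -68.2 kcal/mol, the hydrogen member's to -64.8 kcal/mol; the ethyl member's reaction energy is the lower of the two, by 3.4 kcal/mol.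

The ethyl member has a reaction energy of -62.9 kcal/mol in the zero-point-corrected energy, the hydrogen member one of -59.0 kcal/mol: a difference of 3.9 kcal/mol, and the ethyl member lies lower.

Subtracting the ethyl member's reaction energy from the hydrogen member's gives the energy of a formal exchange: the hydrogen member's reaction forwards, the ethyl member's backwards.

The step from electronic energy to the zero-point-corrected energy changes the reaction energy of the ethyl member by +5.3 kcal/mol and that of the hydrogen member by +5.8 kcal/mol; the difference was +3.4 kcal/mol and becomes +3.9 kcal/mol: a change of 0.5 kcal/mol.

For this class the count runs over 38 pairs, which draw on 30 reactions: one reaction energy shifts by 5.5 kcal/mol and a pair's difference by 0.2 kcal/mol (median sizes); in eight pairs out of ten the difference changes by 0.5 kcal/mol at most; a lower member is named in electronic energy in 27 pairs; in the zero-point-corrected energy that member stays lower in 26, gives way in none, and the call is too close in 1; that count includes this pair.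

Given a further pair from this class, the difference in electronic energy is kept as the estimate in the zero-point-corrected energy, with 0.5 kcal/mol either way covering eight cases out of ten; the ranking is kept in 26 of 27 ranked pairs; one reaction energy alone shifts by 5.5 kcal/mol in the median, at least double the 0.2 kcal/mol of a difference; agreement between the two settings is counted; the accuracy of the harmonic treatment is a separate matter.

This pair's own difference changes by 0.5 kcal/mol between the two settings, within the rule's 0.5 kcal/mol; the ranking is the same both times: the ethyl member lies lower in electronic energy and in the zero-point-corrected energy.

How often such an estimate holds was counted on some computed cases of the class; for further cases it may hold less often.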